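`O=[N+]([O-])c1ccc(-c2cc[c:9](-[c:2]3[n:1][o:6][c:8](=O)[o:5]3)cc2)cc1>>O=[C:8]=[O:6].O=[N+]([O-])c1ccc(-c2cc[c:9]([N:1]=[C:2]=[O:5])cc2)cc1`

`C[Si](C)(C)Oc1cc[c:9](-[c:2]2[n:1][o:6][c:8](=O)[o:5]2)cc1>>C[Si](C)(C)Oc1cc[c:9]([N:1]=[C:2]=[O:5])cc1.O=[C:8]=[O:6]`

The pair shown is made of two reactions of a single class: from left to right as drawn, a loss of carbon dioxide from a dioxazolone to an isocyanate (the Lossen type) each time.

Common to the 4-nitrophenyl member and the trimethylsiloxy member is the core of the left-hand side, a five-membered dioxazolone ring that carries a benzene ring. Around the dioxazolone the atoms run C2, N1, O6, C8, O5 and back to C2; C8 also bears an exocyclic oxygen by a double bond, and C2 is joined to C9 of the benzene ring. The right-hand side of each member holds two molecules: carbon dioxide, made up of C8, O6 and that exocyclic oxygen, and an isocyanate, in which N1 is bonded to C2 and C2 to O5. The dioxazolone ring is gone. C9-N1 forms, while C9-C2, N1-O6 and C8-O5 break. C2-O5 rises to a double bond, and O6-C8 rises to a double bond.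

The members differ in the substituent on the ring carbon para to C9, three bonds from that atom. The 4-nitrophenyl member has a second benzene ring there, itself bearing a nitro group para to the link between the rings. The trimethylsiloxy member has an oxygen there, bonded to a silicon with three methyl groups. On the left-hand side the substituted ring is bonded to C2 through C9, and on the right-hand side to N1 through C9. On both sides the changed group is attached to no atom whose bonds change and to no neighbour of one.

The same structures, those optimised in the gas phase, are used in both media; only the medium changes; the reaction energies stay electronic and at B3LYP-D3(BJ)/def2-SVP; both reaction energies are defined alike: the difference between the separate, relaxed molecules of the two sides, with the left-hand side subtracted; two reaction energies within 1.0 kcal/mol of each other are too close to call; otherwise the more negative one is named as the lower.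

For the reaction energy in the gas phase the calculation returns -41.6 kcal/mol for the 4-nitrophenyl member and -38.8 kcal/mol for the trimethylsiloxy member: a difference of 2.8 kcal/mol, and the 4-nitrophenyl member lies lower.

Taken in a conductor-like polarizable continuum model of toluene, the reaction energy is -41.0 kcal/mol in the 4-nitrophenyl member's case and -38.2 kcal/mol in the trimethylsiloxy member's: a difference of 2.8 kcal/mol, and the 4-nitrophenyl member lies lower.

The difference, the trimethylsiloxy member's reaction energy less the 4-nitrophenyl member's, is what a formal exchange would cost or give: the trimethylsiloxy member's reaction forwards together with the 4-nitrophenyl member's backwards.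

On going from the gas phase to the conductor-like model of toluene the reaction energy of the 4-nitrophenyl member shifts by +0.6 kcal/mol, the one of the trimethylsiloxy member by +0.6 kcal/mol; the difference is +2.8 kcal/mol both times: unchanged to the tenth.

The count for this class covers 269 pairs built from 190 reactions: this change of medium shifts a reaction energy by 0.6 kcal/mol and the difference within a pair by 0.1 kcal/mol, median sizes; in eight pairs out of ten the difference changes by at most 0.3 kcal/mol; 104 pairs can be ranked in the gas phase, and in the conductor-like model of toluene the ranking is unchanged in 100, reversed in none and lost, as too close, in 4; this pair is part of that count.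

On a further pair from this class, the difference in the gas phase is kept as the estimate in the conductor-like model of toluene, with 0.3 kcal/mol either way covering eight cases out of ten; the ranking is kept in 100 of 104 ranked pairs; the 0.1 kcal/mol of a difference compares with 0.6 kcal/mol for a reaction energy on its own: at least double; agreement between the two settings is counted; the accuracy of the continuum model is a separate matter.

In this pair the difference is the same to the tenth at both settings, within the rule's 0.3 kcal/mol; the 4-nitrophenyl member stays the lower member, in the gas phase and in the conductor-like model of toluene.

How often such an estimate holds was counted on some computed cases of the class; for further cases it may hold less often.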